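The fused nitrogen rings, their amide and the methoxyphenyl group at the far end come through this step untouched. I set those aside and read the metal end of the step: `[Ni:1](<-[C:2]1N(C)C(=C(C)N1C)C)([Cl:4])[CH2:3][CH2:5]c1nccc2c1ccc(n2)C(=O)NCc1c(OC)cccc1>>[NiH:1]<-1(<-[CH2:3]=[CH:5]1c1c2ccc(C(=O)NCc3c(OC)cccc3)nc2ccn1)(<-[C:2]1N(C)C(=C(C)N1C)C)[Cl:4]`. An arrow in the drawing shows a ligand atom that lends electrons to the metal, and neighbouring carbons with arrows are held side-on as one unit. The step is the loss of a beta hydrogen from a nickel alkyl to the metal. I start with what sits on Ni1. In the starting complex Ni1 bears a tetramethyl imidazolylidene carbene and chloride. The alkyl on Ni1 runs through C3 to C5, and C5 bears the fused rings. Both geometries and energies are those of a neural network potential, OrbMol v2. Now I look for the atoms in motion. As drawn, Ni1-H5 forms, and C5-H5 breaks; C5 joins Ni1 as part of the bound alkene. At the start H5 and C5 are held by Ni1 in an agostic contact that is not drawn. The ring nitrogen beside C5 stays free of Ni1 on both sides of the step. At the start C3 stands across Ni1 from C2, at the end the former H5 from Cl4; rearranged forms were not computed. The complex was taken as a singlet throughout.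

The forecaster had the structures, the type of step, the method and a remark on the start, and no number. The forecaster saw a nickel alkyl already held together by its agostic contact, with the C5-H5 bond pre-stretched, and reasoned that H5 had only to slide onto Ni1 while C3 and C5 built their double bond. It judged that little reorganisation remained, which pointed to a low barrier, well under what a fully open alkyl would need. It reasoned that C3 sat opposite the strongly donating carbene, which weakened Ni1-C3 and readied the alkyl to turn side-on, while chloride, a weak donor, lay roughly opposite the incoming hydride. It judged that C5 was benzylic to an electron-poor ring, which made H5 fairly acidic, let the partial charge be tolerated and gave the new alkene conjugation. The forecaster judged that such an alkene held nickel well, yet that the broken carbon-hydrogen bond was only partly repaid, and it settled on a step a little uphill. At the saddle it pictured a late geometry, with Ni1-H5 only slightly beyond a finished hydride bond.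

Now I turn to what the calculation gave me. H5 is the atom in motion, and I follow it first. In the starting form Ni1-H5 is 1.65 Å, at the top of the barrier 1.45 Å, in the final form 1.45 Å. The guess for Ni1-H5 at the transition state, 1.50 Å, ended up 0.05 Å too long. C5-H5 is 1.19 Å in the starting form. The saddle-point length of C5-H5 is left out, as the method fixes it less well. C3 and C5 are my next stop. In the starting form Ni1-C5 measures 2.12 Å. C3-C5 measures 1.39 Å at the top of the barrier, against 1.49 Å in the starting form and 1.36 Å in the final form. Then I go round the other bonds on Ni1. Ni1-C3 runs from 1.88 Å in the starting form to 2.01 Å at the top of the barrier. At the top of the barrier Ni1-C2 comes to 1.90 Å; it is 1.96 Å in the starting form and 1.86 Å in the final form. In the starting form Ni1-Cl4 is 2.17 Å, at the top of the barrier 2.23 Å, in the final form 2.24 Å.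

Energies now. OrbMol v2 approximates ωB97M-V/def2-TZVPD, and a small network trained at that level on like steps corrected the electronic energies. I keep one item in view as I read on. Zero-point energy is not part of the electronic energies, and a hydrogen moves in this step. The measure is gas-phase electronic energy, from the first minimum, save where noted. I read off a 5.2 kcal/mol barrier in electronic energy. A single initial conformer lies behind the barrier. The guess for the barrier in electronic energy, 5.5 kcal/mol, was 0.3 kcal/mol too high. I take the end of the step next. Counted from the start, the final form is 2.7 kcal/mol higher in electronic energy. For the end minus the start in electronic energy the forecast came to 3.0 kcal/mol, 0.3 kcal/mol too high. In one direction, forward or back, the barrier is near the error of the method. I move to free energy. The correction enters the electronic energy only, and the thermal terms are the potential's own. The step carries a barrier of 4.4 kcal/mol in free energy (298 K, one atmosphere, Grimme's treatment of low modes). The free energy of the step at 298 K comes to 1.4 kcal/mol.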